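`C[S@@:8](=O)[O:4][CH2:2][C:1](c1ccc(F)cc1)=[CH2:3]`

C3-S8 has to form and C2-O4 has to break in `C[S@@:8](=O)[O:4][CH2:2][C:1](c1ccc(F)cc1)=[CH2:3]>>C[S:8](=O)([CH2:3][C:1](c1ccc(F)cc1)=[CH2:2])=[O:4]`. The step drawn here, read from left to right, is a [2,3] rearrangement of an allyl sulfinate to an allyl sulfone. In the reactant, S8 is a stereocentre as drawn and carries a methyl group, a doubly bonded oxygen and the singly bonded O4. O4 is bonded to the methylene carbon C2, and C2 is bonded to C1. C1 bears a phenyl ring with fluorine para to it and stands in a double bond to C3, a terminal methylene end. At the saddle point the reacting atoms form a ring of five atoms. In the product, C3 is a methylene carbon between S8 and C1, and C3-C1 drops to a single bond. C1-C2 rises to a double bond, which makes C2 the new terminal methylene end. O4-S8 rises to a double bond, and S8 now bears two doubly bonded oxygens, the methyl group and C3. The geometries come from B3LYP-D3(BJ)/def2-SVP; the barriers, electronic energies in the gas phase, count from the reactant at its lowest located minimum. The barrier of this step: 37.5 kcal/mol at B3LYP/def2-SVP; 36.9 kcal/mol at B3LYP-D3(BJ)/def2-SVP; the move, -0.6 kcal/mol. In its class the 98 steps computed alike have a median move of -1.2 kcal/mol; between -2.2 kcal/mol and +0.3 kcal/mol fall eight of ten moves: this step lies inside that span. The allowance is larger than the size of the class's median move, -1.2 kcal/mol, and carries more weight; for a next step computed alike expect the barrier at B3LYP-D3(BJ)/def2-SVP within 1.5 kcal/mol of its barrier at B3LYP/def2-SVP plus the class's median: eight of ten or more of the steps counted came within the allowance. Before anything is added, this step's two barriers stand 0.6 kcal/mol apart; the sum with the median is 36.3 kcal/mol, 0.6 kcal/mol the distance left: within the allowance. This step is itself among the 98 steps counted.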